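Bonds to make and break in `N#Cc1ccc([C:2]2=[CH:9][CH2:1]O[CH2:5]2)cc1>>N#Cc1ccc(-[c:2]2[cH:9][cH:1]o[cH:5]2)cc1.[H][H]`: H1-H5 forms, H1-C1 breaks, C5-H5 breaks. That is the whole list of bonds that appear or vanish, and all three involve hydrogen.

Now walk round the ring of `N#Cc1ccc([C:2]2=[CH:9][CH2:1]O[CH2:5]2)cc1`. It has five members: the ring oxygen, C1, C9, C2, C5, and back to the oxygen. C1 and C5 are the two methylene carbons, and each is bonded directly to that oxygen. C9 carries one hydrogen. C2 carries the cyanophenyl group, and the cyano group stands opposite that link on the six-membered ring. C2 and C9 share the one double bond of the five-membered ring. The cyanophenyl group appears nowhere on the list of bonds that change, so it comes through as drawn.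

Next, the bookkeeping at carbon. Take H1 from C1 and H5 from C5, and each of those carbons is one bond short. The ring settles that by changing the bond orders in its carbon skeleton: C1-C9 rises to a double bond, C2-C5 rises to a double bond, and C9-C2 drops to a single bond. The ring oxygen keeps both of its bonds to carbon, and the ring stays five-membered. What comes out is the furan `N#Cc1ccc(-[c:2]2[cH:9][cH:1]o[cH:5]2)cc1`, with the cyanophenyl group still on C2, plus `[H][H]`. Note the odd part: H1 and H5 start on two different carbons with the oxygen between them, and they end up bonded to each other. What does that cost?

No structure was relaxed in a solvent: each number there rests on single points at the gas-phase geometries and is set against the gas phase; energies are electronic, at B3LYP-D3(BJ)/def2-SVP, the barrier counted from the minimum at the reactant end of the path; 0.5 kcal/mol or less counts as about the same.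

For this step the calculation finds a barrier of 51.2 kcal/mol in the gas phase.

In acetonitrile the conductor-like model raises the barrier by 0.4 kcal/mol and SMD raises it by 0.4 kcal/mol: both count as about the same as in the gas phase.

In toluene the conductor-like model raises the barrier by 0.2 kcal/mol and SMD raises it by 0.4 kcal/mol: both count as about the same as in the gas phase.

Acetonitrile and toluene leave the barrier about where the other does, 0.2 kcal/mol apart, both in the conductor-like model.

By charge is meant the IAO charge.

The named atoms are, as drawn, the ring carbons C1, C2, C5 and C9 and the hydrogens H1 and H5: at them H1-C1 and C5-H5 break, H1-H5 forms, C1-C9 and C2-C5 rise to double bonds, and C9-C2 drops to a single bond.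

At the transition state the named atoms bear 0.24 e less charge, signs aside, than at the reactant end of the path.

Take 100 steps computed alike whose named atoms bear over 0.10 e less charge, signs aside, at the transition state: acetonitrile in the conductor-like model lowers the barrier in 31 of them, leaves it about the same in 37 and raises it in 32; this step is among the 37 with about the same barrier; in SMD acetonitrile leaves this step's barrier about the same.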